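`C[N-:5][N+:1]#[C:7]c1ccc(F)cc1.COC[C:3]#[CH:8]>>COC[c:3]1[n:5](C)[n:1][c:7](-c2ccc(F)cc2)[cH:8]1`

`C[N-:5][N+:1]#[C:7]c1ccc(F)cc1.CCO[C:3]#[CH:8]>>CCO[c:3]1[n:5](C)[n:1][c:7](-c2ccc(F)cc2)[cH:8]1`

Taken from left to right as drawn, the one reaction is a 1,3-dipolar cycloaddition of a nitrile imine to an alkyne and so is the other.

Both the methoxymethyl member and the ethoxy member start from one and the same nitrile imine, and in both it meets a terminal alkyne. In the nitrile imine, C7 carries a fluorophenyl ring and is triply bonded to N1, which bears a formal positive charge; N1 is bonded to N5, which bears a formal negative charge and a methyl group. In the alkyne, C8 carries a hydrogen and is triply bonded to C3, which carries the varied group. The right-hand side of each reaction is a single molecule with a five-membered ring, made up of C3, N5, N1, C7 and C8 in that sequence, and it has no formal charges. Two bonds are new on that side: C7-C8 and N5-C3. The triple bonds C7-N1 and C8-C3 of the left-hand side are gone; each of these two atom pairs remains joined, by a bond of the ring. The one group that is changed stands on C3, an atom whose bonds change, on both sides of each reaction. In the methoxymethyl member a methylene carbon links C3 to the oxygen, and the oxygen bears a methyl group; in the ethoxy member the oxygen itself is bonded to C3 and bears an ethyl group. On the right-hand side, C3 is the ring atom bonded to N5 and C8.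

Reactants and products keep the structures optimised at B3LYP-D3(BJ)/def2-SVP, where their harmonic frequencies are computed as well; the level B3LYP-D3(BJ)/def2-SVP and the gas phase are common to the four reaction energies; lower means more negative or less positive, and a lower member is named only where the two differ by more than 1.0 kcal/mol; one definition serves both members: right-hand side less left-hand side, taken between the separate, relaxed molecules of the two sides; in the free energies the temperature is 298.15 K and each molecule is an ideal gas at 1 atm; both reactions join two molecules into one; the entropy lost with the free motion of two molecules enters only the free energy, with a plus sign.

In electronic energy, -116.1 kcal/mol is computed as the reaction energy of the methoxymethyl member, -120.4 kcal/mol as that of the ethoxy member, so that the ethoxy member lies 4.3 kcal/mol lower.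

Taken in free energy, the reaction energy is -95.1 kcal/mol in the methoxymethyl member's case and -100.4 kcal/mol in the ethoxy member's: the ethoxy member is lower in reaction energy by 5.3 kcal/mol.

Subtracting the methoxymethyl member's reaction energy from the ethoxy member's gives the energy of a formal exchange: the ethoxy member's reaction forwards, the methoxymethyl member's backwards.

On going from electronic energy to free energy the reaction energy of the methoxymethyl member shifts by +21.0 kcal/mol, the one of the ethoxy member by +20.0 kcal/mol; with its sign, the difference is -4.3 kcal/mol before and -5.3 kcal/mol after the change, 1.0 kcal/mol apart.

From 136 reactions of this class 114 pairs were formed and counted: 0.4 kcal/mol is the median size of a difference's change, 19.5 kcal/mol that of a reaction energy's shift; in eight pairs out of ten the change is 1.0 kcal/mol or less; for the 87 pairs that can be ranked in electronic energy, the ranking in free energy is the same in 83, reversed in 1 and too close to call in 3; that count includes this pair.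

If the pair is a new one of this class, the difference in electronic energy serves as the estimate in free energy, to within 1.0 kcal/mol eight times out of ten; in 83 of the 87 ranked pairs the lower member stays the same; the 0.4 kcal/mol of a difference compares with 19.5 kcal/mol for a reaction energy on its own: at least double; agreement between the two settings is counted; the accuracy of the harmonic treatment is a separate matter.

This pair's own difference changes by 1.0 kcal/mol between the two settings, within the rule's 1.0 kcal/mol; the ranking is the same both times: the ethoxy member lies lower in electronic energy and in free energy.

How often such an estimate holds was counted on some computed cases of the class; for further cases it may hold less often.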